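Take the ring of six atoms in which the bonds change, and read it off the drawing: `CO[c:7]1o[cH:4][cH:5][cH:9]1.CCC(=O)/[CH:6]=[CH:2]\C>>CCC(=O)[C@H:6]1[C@:7]2(OC)O[C@@H:4]([CH:5]=[CH:9]2)[C@H:2]1C`.

As drawn, from left to right, this step is a Diels-Alder reaction.

Walk round the ring with me. C7 carries the methoxy group and sits next to the ring oxygen, as does C4. On the other partner, C6 carries the propanoyl group and C2 the methyl group. C7-C6 forms and C4-C2 forms, so two new bonds join the partners. C6-C2 drops to a single bond, C7-C9 drops to a single bond, C5-C4 drops to a single bond, and C9-C5 rises to a double bond. The saddle point between the two ends is endo, and s-cis at the carbonyl group on C6.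

So how high is the barrier? From where do you count it, and with which method?

Let us fix our terms: unless something else is named, an energy here is an electronic energy at ωB97M-V/def2-TZVP on geometries from B3LYP-D3(BJ)/def2-SVP in the gas phase and a barrier is counted from the separated molecules. The calculation finds a 15.4 kcal/mol barrier at ωB97M-V/def2-TZVP//B3LYP-D3(BJ)/def2-SVP in the gas phase, in electronic energy, above the separated molecules.

Where else can the count start? You can start from the complex that the two partners form, the minimum at the reactant end of the path. That start gives a 20.0 kcal/mol barrier at ωB97M-V/def2-TZVP//B3LYP-D3(BJ)/def2-SVP in the gas phase, in electronic energy, above the complex of the two partners. How far apart do the two zeros lie at the geometry's own method? Counted from the complex of the two partners the barrier in electronic energy at B3LYP-D3(BJ)/def2-SVP in the gas phase is 7.1 kcal/mol higher than counted from the separated molecules. Keep basis-set superposition in mind: with a double-zeta basis, partners that sit close use each other's basis functions, so the complex and the saddle point both come out a few kcal/mol too low relative to the separated molecules.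

Now hold the geometries still and change the method. What does each one give? On the geometries optimised at B3LYP-D3(BJ)/def2-SVP, the saddle point's and those of the minima on both sides, the barrier in electronic energy above the separated molecules in the gas phase comes to 10.5 kcal/mol at B3LYP-D3(BJ)/def2-SVP, 12.4 kcal/mol at M06-2X/6-31G(d), 11.0 kcal/mol at PBE0-D3(BJ)/def2-TZVP, 13.4 kcal/mol at ωB97X-D/def2-SVP and 15.4 kcal/mol at ωB97M-V/def2-TZVP.

Take the shifts against the geometry's own method one at a time. Going from B3LYP-D3(BJ)/def2-SVP to M06-2X/6-31G(d)//B3LYP-D3(BJ)/def2-SVP, in electronic energy in the gas phase, raises the barrier, counted from the separated molecules, by 1.9 kcal/mol. Next, going from B3LYP-D3(BJ)/def2-SVP to ωB97X-D/def2-SVP//B3LYP-D3(BJ)/def2-SVP, in electronic energy in the gas phase, raises the barrier, counted from the separated molecules, by 2.9 kcal/mol. And going from B3LYP-D3(BJ)/def2-SVP to PBE0-D3(BJ)/def2-TZVP//B3LYP-D3(BJ)/def2-SVP, in electronic energy in the gas phase, moves the barrier, counted from the separated molecules, by 0.5 kcal/mol: the two values count as about the same.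

What happens when you put a continuum around the molecules? Going from the gas phase to a conductor-like polarizable continuum model of toluene at B3LYP-D3(BJ)/def2-SVP, in electronic energy, moves the barrier, counted from the separated molecules, by 0.0 kcal/mol: the two values count as about the same. Next, going from the gas phase to the SMD (solvation model based on density) continuum model of toluene at B3LYP-D3(BJ)/def2-SVP, in electronic energy, moves the barrier, counted from the separated molecules, by 0.8 kcal/mol: the two values count as about the same. Then, going from the gas phase to a conductor-like polarizable continuum model of acetonitrile at B3LYP-D3(BJ)/def2-SVP, in electronic energy, moves the barrier, counted from the separated molecules, by 0.0 kcal/mol: the two values count as about the same. And going from the gas phase to the SMD (solvation model based on density) continuum model of acetonitrile at B3LYP-D3(BJ)/def2-SVP, in electronic energy, moves the barrier, counted from the separated molecules, by 0.4 kcal/mol: the two values count as about the same.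

Where does the step lead, finally? The path has a reaction energy of -2.0 kcal/mol at B3LYP-D3(BJ)/def2-SVP in the gas phase, in electronic energy, between the minima at the two ends of the path. The step ends with a reaction energy of -9.6 kcal/mol at ωB97M-V/def2-TZVP//B3LYP-D3(BJ)/def2-SVP in the gas phase, in electronic energy, between the minima at the two ends of the path.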